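`O[CH:2]=[O:3].C=[CH:9][N:6](C)C`

Note for later: the ring of reacting atoms at the saddle point has four members, N6, C2, O3 and C9, in the step `O[CH:2]=[O:3].C=[CH:9][N:6](C)C>>C=[CH:9][O:3][CH:2](O)[N:6](C)C`. The steps classed with this one are steps that start from two molecules, taken from a public data set and computed anew; they share one pattern of bonds with it: a carbon-nitrogen bond forms, a carbon-oxygen bond forms, a carbon-nitrogen bond breaks and a carbon-oxygen double bond becomes a single bond. The sorting looks at the changing bonds and at which of them share an atom, at nothing beyond in the molecules; the members hold up to 10 non-hydrogen atoms. Two molecules go in. One is formic acid, `[O:3]=[CH:2]O`: its carbon C2 bears one hydrogen, a hydroxyl group and the doubly bonded O3. The other, `C=[CH:9][N:6](C)C`, is a vinyl group on a dimethylamino nitrogen: C9 is the vinyl carbon bonded to N6, it bears one hydrogen and a double bond to a methylene end, and N6 bears two methyl groups besides C9. Now the changes, bond by bond. The N6-C9 bond breaks. N6-C2 forms, joining the nitrogen to the formic acid carbon. C9-O3 forms, joining the vinyl carbon to the former carbonyl oxygen. C2-O3 drops to a single bond. What comes out is one molecule, `C=[CH:9][O:3][CH:2](O)[N:6](C)C`: C2 now bears N6, O3, the hydroxyl group and one hydrogen, and O3 links C2 to C9, a vinyl carbon that bears oxygen where it bore nitrogen. The two barriers told here count from the separated molecules; in this class two molecules meet at the saddle point; all at B3LYP-D3(BJ)/def2-SVP, geometries and harmonic frequencies too, as ideal gases at 298.15 K and 1 atm each. A Gibbs free energy of activation adds to the electronic barrier the changes in zero-point energy, thermal enthalpy and, times minus the temperature, entropy. A correction of +14.3 kcal/mol leads from this step's barrier of 55.6 kcal/mol in electronic energy to 69.9 kcal/mol in free energy. The entropy term alone comes to +14.1 kcal/mol: at the saddle point two molecules move as one unit, and free motion has turned into vibration. Four in five of 120 counted steps of the class show a correction from +11.8 kcal/mol to +15.4 kcal/mol, median +14.0 kcal/mol; this step's correction lies inside that range. To estimate a further step of this class, add 14.0 kcal/mol to its electronic barrier and expect to be within 2.2 kcal/mol, as for at least four in five counted steps. Here: 55.6 kcal/mol plus 14.0 kcal/mol makes 69.6 kcal/mol, against 69.9 kcal/mol computed: 0.3 kcal/mol apart, inside the margin.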